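`[CH2:4]1[CH2:1][N:2](/C(=N/N=C(\c2ccccn2)C)S)[CH2:7][CH2:6][N:5]1[CH:3]1CCCCCC1`

A group sits on each nitrogen of the moving ring. On N5 hangs a cycloheptyl ring, attached through C3. On N2 sits a carbon bearing a sulfur with its hydrogen, and from that carbon a pair of linked nitrogens runs out to a carbon holding a methyl group and a pyridine ring: `[CH2:4]1[CH2:1][N:2](/C(=N/N=C(\c2ccccn2)C)S)[CH2:7][CH2:6][N:5]1[CH:3]1CCCCCC1`. The ring C1-C4-N5-C6-C7-N2 is the part that folds, with N2 and N5 facing each other across it, while C1, C4, C6 and C7 carry only hydrogens beyond their ring bonds. No bond forms or breaks: this is a piperazine ring passing out of its chair. Questions for my notes: where does the cycloheptyl group sit at the start, what shape does the ring reach, what happens to the geometry at N2, how deep does the pucker go, and what does the trip cost? Now the answers. The origin of both geometries and energies is OrbMol v2, which is a neural network potential. The chair is the one in which C3 on N5 is equatorial. A chair stands at the start and a twist-boat at the end. The potential mimics ωB97M-V with def2-TZVPD. The sum of the three bond angles at N2 reads 359° in the transition state, against about 355° in the chair and about 360° in the twist-boat. The ring's puckering amplitude is 0.56 Å in the chair, 0.65 Å in the transition state and 0.76 Å in the twist-boat. The zero is the starting form, with gas-phase electronic energy. Getting out of the chair takes a climb of 7.1 kcal/mol to the saddle point. The path was followed from a single starting conformer. The end lies 5.5 kcal/mol above the start. That leaves a barrier of 1.6 kcal/mol for the way back. Other ways out of this chair, and the other chair, were not computed.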